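Two bonds have to be made in `O=[C:3]=[CH:1]Cl.CC[C:8](C)=[C:4]=O>>CC[C@:8]1(C)[C:3](=O)[C@H:1](Cl)[C:4]1=O`: C1-C4 and C3-C8. Two others, C1-C3 and C8-C4, are double bonds on the left and single bonds on the right. As drawn, from left to right, this step is a [2+2] cycloaddition of two ketenes to a cyclobutane-1,3-dione.

What are the two molecules? One of them, `O=[C:3]=[CH:1]Cl`, is chloroketene. Its chain runs from the oxygen through C3, the central ketene carbon, to C1, which carries one chlorine and one hydrogen. The other, `CC[C:8](C)=[C:4]=O`, is ethylmethylketene. Its chain runs from the oxygen through C4, again a central ketene carbon, to C8, which carries a methyl group and an ethyl group and no hydrogen.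

Which atom of one molecule meets which atom of the other? C1, the substituted end of the chloroketene, is joined to C4, the central carbon of its partner. C3, the central carbon of the chloroketene, is joined to C8, the substituted end of its partner. Each new bond links a central ketene carbon to a substituted end, and the two central carbons stay apart, as do the two substituted ends.

What is new in the product? The structure `CC[C@:8]1(C)[C:3](=O)[C@H:1](Cl)[C:4]1=O` has a four-membered carbon ring, in which C3 and C4 are separated by C1 on one side and by C8 on the other. C3 and C4 are now ketone carbons, each with its oxygen still doubly bonded. C1 bears chlorine and hydrogen, C8 bears methyl and ethyl, and both are drawn as stereocentres.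

On geometries from B3LYP-D3(BJ)/def2-SVP throughout: electronic energies in the gas phase, with barriers from the separated molecules. From M06-2X/def2-TZVP to ωB97M-V/def2-TZVP this step's barrier goes from 22.7 kcal/mol to 22.3 kcal/mol: by -0.4 kcal/mol. The 99 steps of its class computed alike show -0.4 kcal/mol in the median for that change, eight of ten between -1.3 kcal/mol and +0.2 kcal/mol: this step lies inside that span. A small median move, -0.4 kcal/mol: on a next step of this class computed alike allow for 0.9 kcal/mol around the barrier at M06-2X/def2-TZVP with the median added: so near the sum came to the barrier at ωB97M-V/def2-TZVP in eight of ten or more of these steps. For this step too the sum came within the allowance: 22.3 kcal/mol, 0.0 kcal/mol from its barrier at ωB97M-V/def2-TZVP.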